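Which bonds are new and which are gone when the two molecules of the step `N#CC[N:9]=[N+:2]=[N-:3].OC[C:5]#[CH:7]>>N#CC[n:9]1[n:2][n:3][c:5](CO)[cH:7]1` become one, and what separates its two sides?

The ring in which the bonds change has five atoms: N9, N2 and N3 from the azide, C5 and C7 from the alkyne.

The step drawn here, read from left to right, is a 1,3-dipolar cycloaddition of an azide to an alkyne.

On the left stands `N#CC[N:9]=[N+:2]=[N-:3]`, an azide whose chain of three nitrogens runs N9, N2, N3, drawn with a positive formal charge on N2 and a negative one on N3. N9 carries a methylene group that ends in a cyano group. Its partner is `[CH:7]#[C:5]CO`, an alkyne with a triple bond between C5 and C7. C7 is the terminal carbon and bears a hydrogen, and C5 bears a hydroxymethyl group. On the right stands a single molecule, `N#CCn1cc(CO)nn1`, a triazole without formal charges.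

Two bonds form, and they close the ring: N9-C7 joins the substituted end of the azide to the terminal carbon of the alkyne, and N3-C5 joins the free end of the azide to the substituted carbon. The drawing shows no bond that breaks outright. C7-C5, triple on the left, becomes a ring bond of the triazole, and the azide's N9-N2 and N2-N3, each drawn double, become ring bonds as well.

A single level serves throughout, B3LYP-D3(BJ)/def2-SVP in the gas phase, for geometries and harmonic frequencies too; a reaction energy here is the product side's energy less the reactant side's, taken between the separate, relaxed molecules of the two sides; throughout this class two molecules become one; each species counts as an ideal gas at 1 atm, 298.15 K.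

The electronic reaction energy of this step, -76.2 kcal/mol, becomes -58.5 kcal/mol in free energy: the correction amounts to +17.7 kcal/mol.

Two molecules end as one, so free motion has turned into vibration: the entropy term alone comes to +13.9 kcal/mol; zero-point energy and thermal enthalpy make up the other +3.8 kcal/mol of the correction.

Across all classes, over 22,021 computed steps in which two molecules become one (none larger than 28 non-hydrogen atoms), the median correction is +18.1 kcal/mol, four in five from +16.1 kcal/mol to +19.7 kcal/mol; for a step whose class is not counted, that gives: electronic reaction energy plus 18.1 kcal/mol, margin 2.0 kcal/mol. The margin is too narrow for some kinds of joining, though, whose correction is only about 15 kcal/mol.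

Narrowed to this class (427 counted steps) the median correction is +18.3 kcal/mol and four in five fall between +16.9 kcal/mol and +19.8 kcal/mol; the step told here stands inside that range.

The class's rule gives a further step's reaction energy in free energy as its electronic reaction energy plus 18.3 kcal/mol, give or take 1.5 kcal/mol, that range's farthest reach from its median; both margins are on the correction between the two kinds of energy, neither on the level's own error.

For this step the coarser estimate is -58.1 kcal/mol, the computed value -58.5 kcal/mol: 0.4 kcal/mol away, inside the coarser rule's margin of 2.0 kcal/mol.

By the class's rule the estimate is -76.2 kcal/mol plus 18.3 kcal/mol, or -57.9 kcal/mol: a gap of 0.6 kcal/mol to the computed -58.5 kcal/mol, inside that rule's margin of 1.5 kcal/mol; the nearer estimate is the coarser one.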